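`CC[S@:5](=O)[O:7][CH2:9][C:6]#[C:1]c1ccccc1`

The sulfur S5 carries an ethyl group and a doubly bonded oxygen, and its third neighbour, O7, links it to the methylene carbon C9. C9 stands on the alkyne carbon C6, and the other alkyne carbon, C1, bears a phenyl group: `CC[S@:5](=O)[O:7][CH2:9][C:6]#[C:1]c1ccccc1>>CC[S@:5](=O)(=[O:7])[C:1](c1ccccc1)=[C:6]=[CH2:9]`. The step drawn here, read from left to right, is a [2,3] rearrangement of a propargyl sulfinate to an allenyl sulfone. Two bonds are at stake in the drawing: C1-S5 forms and C9-O7 breaks. O7-S5 rises to a double bond, and C6-C9 rises to a double bond. C1-C6 is drawn triple on the left and double on the right. In the product, C1 carries both the phenyl group and S5, and S5 holds two doubly bonded oxygens beside its ethyl group.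

Charges are IAO charges and bond orders are Wiberg bond orders in the IAO basis, at B3LYP-D3(BJ)/def2-SVP. Does the new bond to C1 get under way while C9-O7 is still intact, or do the two bonds change in step? How far has each come at the saddle point, and what becomes of the charges on S5 and C1?

The calculation locates a transition state with a single imaginary frequency of 159i cm-1, in which the reacting atoms form a ring of five atoms. This structure has 1.96 Å for C1-S5 and 1.60 Å for C9-O7 at the transition state. The reference lengths are C9-O7 measuring 1.43 Å at the reactant end of the path and C1-S5 measuring 1.83 Å at the product end of the path. In terms of bond order, the saddle point shows a C1-S5 bond order of 0.59 at the transition state and a C9-O7 bond order of 0.71. C1-S5 stands at 82% of its change in bond order, while C9-O7 stands at 25% of its change in bond order. Along the path C1-S5 changes before C9-O7. The transition state is central, and the path runs in one stage.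

Turning to the charges, the reactant has S5 with a charge of 1.22 e at the reactant end of the path and C1 with a charge of -0.04 e. The transition state has S5 with a charge of 1.64 e at the transition state and C1 with a charge of -0.19 e.

How high is the climb to this point, and where does the step end? The setting, unless another is named: electronic energy, ωB97X-D/def2-TZVP//B3LYP-D3(BJ)/def2-SVP, the gas phase, with a barrier measured from the reactant at its lowest located minimum. The calculation gives a 28.5 kcal/mol barrier above the reactant at its lowest located minimum, in electronic energy at ωB97X-D/def2-TZVP//B3LYP-D3(BJ)/def2-SVP in the gas phase. The step closes with a reaction energy that comes to -12.7 kcal/mol between the reactant and the product, each at its lowest located minimum, in electronic energy at ωB97X-D/def2-TZVP//B3LYP-D3(BJ)/def2-SVP in the gas phase.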